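How high is the barrier for this step? We start at the board, with the drawing in front of us. `[RhH2+:7]<-1<-2(<-[OH:8]C)(<-[P:2](c3c(cccc3)[P:4]1(C)C)(C)C)<-[CH2:3]=[CH:6]2Cn1c(n(Cc2ccccc2)c(=O)s1)=[O:1]>>[RhH+:7]<-1(<-[OH:8]C)([C@@H:6]([CH3:3])Cn2c(n(c(s2)=O)Cc2ccccc2)=[O:1])<-[P:2](C)(c2ccccc2[P:4]1(C)C)C` Both geometries and energies were computed with a neural network potential, OrbMol v2. We read the start of the step first. In the starting complex Rh7 carries bis(dimethylphosphino)benzene and methanol. P2 and P4 both sit on Rh7, a further hydrogen sits on the metal beside H7, and the alkene C3-C6 lies side-on against Rh7. C6 carries a methylene group that leads to a ring nitrogen. That ring also holds a sulfur atom and a second nitrogen bearing a benzyl group, and O1 is the carbonyl oxygen on the ring carbon between the nitrogens. The system carries one positive charge in all, and no counterion was included. At the end of the step, C6 sits on Rh7 by a single bond and is drawn as a stereocentre, while C3 has become a methyl group carrying the former H7.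

What happens here is a hydride shift from a cationic rhodium dihydride to the end carbon of a bound alkene. C3-H7 forms while Rh7-H7 and Rh7-C3 turn into an agostic contact. The drawing leaves us several questions. How does the alkene stand towards H7 before anything moves? How far do H7 and C3 travel from the metal? Does C6-C3 keep its alkene length? What happens at P2 and P4? Does H8, on the methanol oxygen, hold its contact with O1?

We take these in turn. At the start the alkene is already lined up with the bond from Rh7 to H7. Rh7-H7 passes from 1.58 Å through 1.63 Å in the transition structure to 1.85 Å. Rh7-C3 moves from 2.25 Å through 2.23 Å in the transition state to 2.33 Å. The angle Rh7-H7-C3 goes from 70° in the first minimum to about 90° at the saddle point and to 98° in the second minimum. C3-H7 is 1.19 Å in the second minimum. Though it is not drawn, at the end H7 and C3 are still held by Rh7, an agostic contact. The saddle-point length of C3-H7 is left out, as the method fixes it less well. C6-C3 moves from 1.37 Å through 1.42 Å in the transition state to 1.50 Å. At the transition state Rh7-C6 is 2.16 Å, in the second minimum 2.07 Å. Rh7-P4 moves from 2.35 Å in the first minimum to 2.30 Å at the transition state and to 2.22 Å in the second minimum. Rh7-P2 runs from 2.25 Å through 2.30 Å at the saddle to 2.34 Å. The contact H8···O1 stands at 1.8 Å in the transition state, against 1.8 Å in the first minimum and 1.7 Å in the second minimum.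

Now we turn to the energies. OrbMol v2 aims to copy ωB97M-V/def2-TZVPD, and a small network taught at this level on similar steps corrected the electronic energies. Zero-point energy is left out of the electronic energies, and a hydrogen moves in this step. The measure is gas-phase electronic energy, from the starting minimum. We write a 5.2 kcal/mol barrier on the board for this step. One initial conformer underlies the barrier. The end minus the start is -0.1 kcal/mol, too little to call one the lower. Forms with the ligands rearranged were not computed. Just this step of the cycle was computed.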